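Notes on this sulfur ring, for later. Reaction as drawn: `O=[S:2]1(=O)[CH2:1][C:8](c2ccccc2Cl)=[C:4](C(F)(F)F)[CH2:5]1>>O=[S:2]=O.FC(F)(F)[C:4]([C:8](c1ccccc1Cl)=[CH2:1])=[CH2:5]`. Left side first. The reactant has a five-membered ring. Going round it gives S2, C1, C8, C4, C5 and back to S2. S2 carries two doubly bonded oxygens, and it has a carbon neighbour on each side, C1 and C5. Both of those are methylene carbons with no substituent of their own. The substituents sit on the next ring atoms: C8, bonded to C1, bears an ortho-chlorophenyl group, and C4, bonded to C5, bears a trifluoromethyl group. C8 and C4 are joined by the ring's double bond. So the two halves of the ring differ, and the two carbons on sulfur have different neighbours. On the right stand sulfur dioxide and an open chain of four carbons, C1, C8, C4 and C5, with the aryl group still on C8 and the trifluoromethyl group still on C4.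

Comparing the two sides: C1-S2 and C5-S2 break, so two bonds are lost at sulfur. C1-C8 rises to a double bond, C4-C5 rises to a double bond, and C8-C4 drops to a single bond. The step drawn here, read from left to right, is a cheletropic loss of sulfur dioxide from a 3-sulfolene to a diene.

The forecaster reasoned that both carbon-sulfur bonds would lengthen in one concerted event. It thought the former double bond would shift into a conjugated diene over C1, C8, C4 and C5. The forecaster thought the barrier would come from the partial cleavage of two strong carbon-sulfur bonds at once. It argued that the unsymmetrical substitution would bring some asynchronicity. The forecaster reasoned that C5-S2 would stretch first. Allyl-type character would then spread over C5, C4 and C8. The aryl group would then sit on the terminal carbon C8 and could conjugate with the radical-like site there. With C1-S2 stretching first, the aryl group would sit on the central allyl carbon; the forecaster judged that a less effective position. The forecaster reasoned that two sigma bonds would be traded for one pi bond. It concluded that the transition state should be central, with both carbon-sulfur bonds stretched and sulfur dioxide still attached. The forecaster expected one saddle on the path, with no intermediate or shoulder on the way to the separated fragments.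

Ground rules before any number: what follows is electronic energy at B3LYP-D3(BJ)/def2-SVP in the gas phase wherever nothing else is named, with each barrier counted from the minimum at the reactant end of the path. Same for the bonds: the bond orders are of Wiberg's kind, in the IAO basis and the charges are IAO charges.

Now follow the path from the ring end. The thing to watch is the pair of bonds to S2. 25% into the stretch of the path in which the bonds change, the electronic energy at B3LYP-D3(BJ)/def2-SVP in the gas phase stands at 14.5 kcal/mol above the minimum at the reactant end of the path; C1-S2 is 2.00 Å long (bond order 0.61), C5-S2 is 2.12 Å long (0.54).

Where is the top of the climb? The transition state comes at 47% of the stretch of the path in which the bonds change. The blind forecast that the transition state would be central holds: judged by how far the bond changes have come, the transition state is central. The saddle point comes with a 20.5 kcal/mol barrier in electronic energy above the minimum at the reactant end of the path at B3LYP-D3(BJ)/def2-SVP in the gas phase. Alongside it stands a 34.5 kcal/mol barrier in electronic energy above the minimum at the reactant end of the path at ωB97M-V/def2-TZVP//B3LYP-D3(BJ)/def2-SVP in the gas phase. As for the height, the blind forecast of 34.0 kcal/mol for the barrier in electronic energy above the minimum at the reactant end of the path at B3LYP-D3(BJ)/def2-SVP in the gas phase was 13.5 kcal/mol too high.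

Do the two bonds to sulfur go one after the other? C1-S2 reaches half of its change at 48% of the stretch of the path in which the bonds change; C5-S2 reaches half of its change at 42% of that stretch. The blind forecast that C5-S2 would change before C1-S2 along the path has the numbers leaning in its favour: they put C5-S2 ahead, though not by enough on every measure for a firm call.

And the overall shape of the profile? The forecast that the path would run in one stage holds: the path has a single stage.

Over the top now, and the pair of bonds to sulfur once more. 97% into the stretch of the path in which the bonds change, the electronic energy at B3LYP-D3(BJ)/def2-SVP in the gas phase stands at 8.7 kcal/mol above the minimum at the reactant end of the path; C1-S2 is 2.80 Å long (bond order 0.07), C5-S2 is 2.93 Å long (0.04). The point at 97% of that stretch is not the path's end: its energy stands 7.3 kcal/mol above the minimum at the product end of the path. The calculation gives a reaction energy in electronic energy between the minima at the two ends of the path at B3LYP-D3(BJ)/def2-SVP in the gas phase that comes to 1.4 kcal/mol. Oxidised sulfur needs a larger basis than def2-SVP. B3LYP-D3(BJ)/def2-SVP puts this step's reaction energy too low: on the same geometries ωB97M-V/def2-TZVP gives +13.4 kcal/mol.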